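In `C/[N:6]=[C:8](\O)N[O:1][CH:2]=O` the nitrogen N6 carries a methyl group and is drawn with a double bond to C8. C8 also holds a hydroxyl group and a second nitrogen, one with a hydrogen on it, and this nitrogen is joined to the oxygen O1. O1 in turn bears the formyl carbon C2, which has its own carbonyl oxygen.

What has to happen on the way to `C[N:6]([CH:2]=O)[C@:8]1(O)N[O:1]1`? The formyl group leaves O1 and arrives on N6: C2-O1 breaks and C2-N6 forms. The freed oxygen turns to C8, where C8-O1 forms. C8-N6 drops to a single bond. In the product, C8, the unlabelled nitrogen and O1 make up a ring of three atoms, and N6 has become the nitrogen of a formamide.

How are the reacting atoms arranged at the saddle point? O1, C2, N6 and C8 form a ring of four atoms there.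

How high is the barrier of such a step, and how does that number move when the energy is taken at other levels? The saddle point and the minima on both sides of it were optimised once; the other two levels are single points on these structures. For the energies a convention is needed: the level is B3LYP-D3(BJ)/def2-SVP in the gas phase and the energies are given in electronic energy, unless something else is named; a barrier is counted from the minimum at the reactant end of the path.

What does the change of level do to the barrier? Set against B3LYP-D3(BJ)/def2-SVP, M06-2X/def2-TZVP//B3LYP-D3(BJ)/def2-SVP raises the barrier, counted from the minimum at the reactant end of the path, by 4.2 kcal/mol, both in electronic energy in the gas phase. Set against B3LYP-D3(BJ)/def2-SVP, ωB97M-V/def2-TZVP//B3LYP-D3(BJ)/def2-SVP moves the barrier, counted from the minimum at the reactant end of the path, by 0.5 kcal/mol, which counts as about the same, both in electronic energy in the gas phase.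

Which barriers stand behind these shifts? In the calculation, on the geometries optimised at B3LYP-D3(BJ)/def2-SVP, the saddle point's and those of the minima on both sides, the barrier in electronic energy above the minimum at the reactant end of the path in the gas phase comes to 44.6 kcal/mol at B3LYP-D3(BJ)/def2-SVP, 48.8 kcal/mol at M06-2X/def2-TZVP and 45.1 kcal/mol at ωB97M-V/def2-TZVP.

And where does the product lie against the reactant? The calculation finds a reaction energy of 7.9 kcal/mol in electronic energy between the minima at the two ends of the path at B3LYP-D3(BJ)/def2-SVP in the gas phase. Then comes a reaction energy of 7.4 kcal/mol in electronic energy between the minima at the two ends of the path at M06-2X/def2-TZVP//B3LYP-D3(BJ)/def2-SVP in the gas phase. The series closes with a reaction energy of 7.2 kcal/mol in electronic energy between the minima at the two ends of the path at ωB97M-V/def2-TZVP//B3LYP-D3(BJ)/def2-SVP in the gas phase.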